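The bonds to be made and broken carry their atom labels in the reaction as drawn, `N#Cc1ccc([C:9]#[N+:6][CH2-:2])cc1.Fc1cc(F)cc([C:1]#[N:5])c1>>N#Cc1ccc([C:9]2=[N:6][CH2:2][N:5]=[C:1]2c2cc(F)cc(F)c2)cc1`. The step drawn here, read from left to right, is a 1,3-dipolar cycloaddition of a nitrile ylide to a cyano group.

On the left stand two separate molecules. The first is the nitrile ylide: C9 carries a phenyl ring with a second cyano group para to it, N6 is the central atom with a formal plus charge, and C2 is a methylene end with a formal minus charge. The other molecule is a benzonitrile whose ring bears two fluorine atoms, each meta to the ring carbon that holds C1; its cyano group is the one labelled C1 and N5. On the right stands a single molecule with no formal charges. Two bonds are new there: C9-C1 joins the two carbons that bear aryl rings, and C2-N5 joins the methylene end to the nitrogen of the former cyano group. No connection between two atoms is gone from the drawing; what is lost is multiplicity. C1-N5 is drawn triple on the left and double on the right. The triple bond between C9 and N6 likewise stands as a double bond on the right. The product contains one new ring of five members. Its atoms, in order, are C9, N6, C2, N5 and C1, and the two hydrogens on C2 make that carbon the saturated member of the ring.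

Everything here is at B3LYP-D3(BJ)/def2-SVP in the gas phase, the geometries and harmonic frequencies too; throughout this class two molecules become one; for both reaction energies the reactant side's energy is taken off the product side's: a difference between the separate, relaxed molecules of the two sides; 298.15 K, every species an ideal gas at 1 atm; the entropy term means minus the temperature times the entropy of the product side less that of the reactant side, so lost entropy shows as a plus. This step has an electronic reaction energy of -61.9 kcal/mol; in free energy it stands at -43.1 kcal/mol: a correction of +18.8 kcal/mol. By itself the entropy term is +15.1 kcal/mol: of two molecules' translation and rotation only one molecule's is left in the product; the rest of the correction, +3.7 kcal/mol, is zero-point energy and thermal enthalpy. Class aside, over 30,148 computed steps in which two molecules become one, none larger than 28 non-hydrogen atoms, the middle one of the corrections is +18.1 kcal/mol; four in five stay between +16.0 kcal/mol and +19.8 kcal/mol; where no class is known, the rule by the count of molecules serves: add 18.1 kcal/mol to the electronic reaction energy and keep a margin of 2.1 kcal/mol. The margin is too narrow for some kinds of joining, though, whose correction is only about 15 kcal/mol. Among 54 counted steps of this class the median correction is +18.9 kcal/mol; +18.4 kcal/mol to +19.9 kcal/mol holds four in five; the step told here stands inside that range. The class's own rule puts the reaction energy in free energy of a further step of the class at its electronic reaction energy plus 18.9 kcal/mol, margin 1.0 kcal/mol, and at least four in five of the counted corrections lie that near the median; what the margin covers is the correction's spread, not the error of a reaction energy. On this step the rule by the count of molecules gives -43.8 kcal/mol against -43.1 kcal/mol computed: 0.7 kcal/mol apart, inside the count's margin of 2.1 kcal/mol. With the class known, -61.9 kcal/mol plus 18.9 kcal/mol comes to -43.0 kcal/mol, which leaves 0.1 kcal/mol to the computed -43.1 kcal/mol, inside the class's margin of 1.0 kcal/mol; of the two the class's rule lands nearer.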